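The bonds to be made and broken are named by the labelled atoms of `CC(=O)[C@H:5]1[N:4]([CH3:1])[CH2:7]1>>CC(=O)[C@H:5]([N:4]=[CH2:7])[CH3:1]`. The class of this step gathers steps that start from one molecule, drawn from two public data sets and recomputed at one level, in each of which, as here, a carbon-carbon bond forms, a carbon-carbon bond breaks, a carbon-nitrogen bond breaks and a carbon-nitrogen single bond becomes a double bond. The class takes in which changing bonds share an atom and leaves out all else in a structure; in size the members go up to 10 non-hydrogen atoms.

The reactant is an aziridine, a three-membered ring of N4, C5 and C7. N4 is bonded to three carbons: the two ring carbons C5 and C7, and the methyl carbon C1, which stands outside the ring. C5, drawn as a stereocentre, bears an acetyl group and one hydrogen in addition to its two ring bonds. C7 is a methylene carbon with two hydrogens. C1-C5 forms, joining the methyl carbon to the ring carbon that bears the acetyl group. C7-C5 breaks, and this opens the ring. C1-N4 breaks, which takes the methyl carbon off nitrogen. N4-C7 rises to a double bond. At the saddle point the reacting atoms C1, N4, C5 and C7 form a ring of four atoms. The product is an open-chain imine: C5 now bears a methyl group, and N4 now bears C5 and a double bond to C7, a methylene end.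

The two barriers are taken from the minimum at the reactant end of the path; one level serves throughout, B3LYP-D3(BJ)/def2-SVP in the gas phase, for geometries and harmonic frequencies too; in this class one molecule passes through the saddle point. A barrier with zero-point energy is the electronic barrier plus the change in the energy that vibrations retain at absolute zero. A correction of -2.5 kcal/mol leads from this step's barrier of 92.9 kcal/mol in electronic energy to 90.4 kcal/mol with zero-point energy. -3.2 kcal/mol is the median correction over 151 of the class's steps, and -4.2 kcal/mol to -2.4 kcal/mol holds four in five of them; the step told here lies inside that range. To estimate a further step of this class, take 3.2 kcal/mol off its electronic barrier and expect to be within 1.0 kcal/mol, as for at least four in five counted steps. What the median correction gives here, 89.7 kcal/mol, misses the computed 90.4 kcal/mol by 0.7 kcal/mol: inside the margin.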